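Groups first, straight off the drawing: `CC(C)(C)[C+]([CH:8]=[CH2:4])[C:3](C)=[CH2:5]>>CC(C)(C)C1=[C:3](C)[CH2:5][CH2:4][CH+:8]1`. The unlabelled carbon in the middle carries the formal positive charge, and a tert-butyl group sits directly on it. Two unsaturated arms hang off that same carbon. One arm is a vinyl group, with C8 attached to the cationic carbon and C4 as its terminal methylene. The other is an isopropenyl group, with C3 attached to the cationic carbon and C5 as its terminal methylene. As drawn, from left to right, this step is a 4 pi electrocyclic ring closure of a pentadienyl cation.

The reactant, `[CH2:4]=[CH:8][C+]([C:3](=[CH2:5])C)C(C)(C)C`, is an open cation. Its five-carbon backbone runs C4, C8, the cationic carbon, C3, C5, with one carbon-carbon double bond on each side of the charge. Both backbone ends, C4 and C5, are methylene carbons with two hydrogens each, and neither holds a substituent. One atom in from the ends, the two arms differ: C8 bears a hydrogen, while C3 bears a methyl group. The tert-butyl group stands at the middle of the backbone, two atoms away from each end.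

The new bond joins the two ends: C4-C5 forms. C4-C8 drops to a single bond, and C3-C5 drops to a single bond. The product, `C[C:3]1=C(C(C)(C)C)[CH+:8][CH2:4][CH2:5]1`, is a cation with a five-membered carbon ring. In that ring, C4 and C5 are neighbouring methylene groups, and C3 bears its methyl group and a double bond to the carbon holding the tert-butyl group. C8 bears one hydrogen and now the formal positive charge.

Both barriers are electronic energies in the gas phase, counted from the reactant at its lowest located minimum, on geometries from B3LYP-D3(BJ)/def2-SVP. 3.6 kcal/mol at B3LYP-D3(BJ)/def2-SVP, 3.6 kcal/mol at B3LYP-D3(BJ)/def2-TZVP: this step's barrier moves by 0.0 kcal/mol between the two. Of its class 188 steps are computed alike: for them that move has a median of 0.0 kcal/mol, and eight of ten lie between -0.8 kcal/mol and +0.4 kcal/mol: this step lies inside that span. Between B3LYP-D3(BJ)/def2-SVP and B3LYP-D3(BJ)/def2-TZVP the class's median move is small, 0.0 kcal/mol: on a next step of this class computed alike it is the allowance that counts: 0.8 kcal/mol around the barrier at B3LYP-D3(BJ)/def2-SVP with the median added, as in eight of ten or more of these steps. On this step itself 3.6 kcal/mol with the median added gives 3.6 kcal/mol, 0.0 kcal/mol from the 3.6 kcal/mol at B3LYP-D3(BJ)/def2-TZVP: within that allowance; with nothing added the two barriers lie 0.0 kcal/mol apart; this step is itself among the 188 steps counted.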